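Bonds to make and break, in `COC/[C:4](=[C:5](\C)[CH-:2][N+:6]#[C:8]C)[CH3:7]>>COC[C:4](/[C:5](C)=[CH:2]\[N:6]=[CH:8]\C)=[CH2:7]`: H7-C8 forms and H7-C7 breaks. As drawn, from left to right, this step is a [1,6] shift of hydrogen from a methyl group, cis to the dipole on the far carbon of the vinyl group, to the nitrile carbon of a C-vinyl nitrile ylide, giving a 2-azatriene.

Now the reactant, atom by atom. C2 carries one hydrogen and the formal negative charge, and it is bonded to N6, which carries the formal positive charge. N6 is triply bonded to C8, and C8 bears a methyl group. On its other side, C2 is joined to C5, which bears a methyl group of its own and is double-bonded to C4. C4 bears the methyl group C7, the one that gives up H7, and a methoxymethyl group. H7 moves between the two ends of a chain that runs from C7 through C4, C5, C2 and N6 to C8.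

In the product, `[CH2:7]=[C:4](COC)/[C:5](C)=[CH:2]\[N:6]=[CH:8]\C`, C7-C4 rises to a double bond, giving a methylene end at C7. C5-C2 rises to a double bond as well, and C4-C5 drops to a single bond. C8 now bears the former H7 and its methyl group, with a carbon-nitrogen double bond to N6, and the formal charges are gone.

Electronic energies in the gas phase, barriers from the reactant at its lowest located minimum; both levels on geometries from B3LYP-D3(BJ)/def2-SVP. Between B3LYP-D3(BJ)/def2-SVP and ωB97M-V/def2-TZVP this step's barrier moves by +3.2 kcal/mol: from 10.3 kcal/mol to 13.5 kcal/mol. Among the 166 steps of its class computed alike the median move is +2.8 kcal/mol; between +2.0 kcal/mol and +3.6 kcal/mol lie eight of ten: this step lies inside that span. For a next step computed alike, put the ωB97M-V/def2-TZVP barrier at the B3LYP-D3(BJ)/def2-SVP barrier plus the class's median, allowance 0.8 kcal/mol: in the class itself that held for eight of ten or more of the steps. Taken as it is, this step's barrier at B3LYP-D3(BJ)/def2-SVP misses the one at ωB97M-V/def2-TZVP by 3.2 kcal/mol; once the median is added the distance is 0.4 kcal/mol (the sum: 13.1 kcal/mol): within the allowance. This step is not among the 166 steps counted.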